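Let us put on the board what the forecaster could see, and what not. It could see the two drawn structures and the list of bonds that change. The reactant is `C[CH:1](C(O)N[CH:8]=[CH2:5])[NH2:3]`. The product is `[H]/[N:3]=[C:1](\C)C(O)N[CH2:8][CH3:5]`. It saw no number of the calculation.

We read the drawings ourselves. In the reactant C1 carries a methyl group, H1, the amine nitrogen N3 and the carbon that bears the hydroxyl group. That carbon is bonded to a second nitrogen, and this nitrogen holds the vinyl group made of C8 and C5. Between reactant and product C1-H1 breaks and N3-H3 breaks. C8-H1 forms and C5-H3 forms. C1-N3 rises to a double bond, and C8-C5 drops to a single bond. The reacting atoms C1, H1, C8, C5, H3 and N3 make a ring of six at the saddle point.

Now the forecast. The forecaster pictured both hydrogens in flight at once in a cyclic arrangement. It reasoned that such a double transfer should be costly, because two strong bonds would have to stretch while the new double bond would be only partly made. The forecaster thought that the tether between the two reacting ends should add to the cost. It expected the change from reactant to product to be close to thermoneutral. The forecaster concluded that the transition state should be central, with the breaking and forming bonds about equally developed. It guessed accordingly that C8-H1 would be somewhat stretched beyond a normal bond, and that N3-H3 would be stretched to a like degree.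

What does the saddle point look like? The calculation gives 1.17 Å for C1-H1 and 1.70 Å for N3-H3 and 1.85 Å for C8-H1 and 1.18 Å for C5-H3 at the transition state. For the bookkeeping on the bonds, bond orders are Wiberg bond orders in the IAO basis and charges are IAO charges, at B3LYP-D3(BJ)/def2-SVP on the data set's geometries. On the hydrogen that leaves nitrogen: N3-H3 stands at 77% of its change in bond order at the transition state, and C5-H3 stands at 75% of its change in bond order. On the hydrogen that leaves carbon: C1-H1 stands at 20% of its change in bond order, and C8-H1 stands at 18% of its change in bond order. So H3 is well ahead of H1, and the two transfers are less evenly developed than the forecaster pictured. Across the two breaking bonds, the bond order of N3-H3 at the transition state, 0.23, is smaller than that of C1-H1, 0.75. Across the two forming bonds, the bond order of C8-H1 at the transition state, 0.17, is smaller than that of C5-H3, 0.71. For the two heavy-atom bonds of the ring the calculation gives a bond order of 1.26 for C1-N3 at the transition state and a bond order of 1.20 for C8-C5. The charges it gives include a charge of -0.57 e on N3, a charge of -0.43 e on C5 and a charge of 0.17 e on H3. Over the whole ring, on average the four forming and breaking bonds stand at 47% of their change in bond order.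

How high does this sit? Our convention for the energies: barriers are counted from the reactant as the data set optimised it on its own; unless something else is named they are given in electronic energy, in the gas phase, at B3LYP-D3/TZVP. The RGD1 data set gives the energies, at B3LYP-D3/TZVP; ours, on the set's geometries, are the bond orders and charges, at B3LYP-D3(BJ)/def2-SVP; the set assigned the saddle point to this reaction with a trained classifier, and it reports no path followed from it at a DFT level. The data set lists this step in the opposite direction: the side told here as the reactant is the one that it lists as the product, and the barrier told here is counted from the data set's own energies of the saddle point and of that side. The calculation gives a 62.6 kcal/mol barrier in electronic energy at B3LYP-D3/TZVP in the gas phase (above the reactant as the data set optimised it on its own). Between the two sides it gives a reaction energy of -5.4 kcal/mol in electronic energy at B3LYP-D3/TZVP in the gas phase (between the molecules of the two sides, each as the data set optimised it on its own). At this level the calculation puts the step further downhill than the forecaster's guess of close to thermoneutral. For the way back it gives a reverse barrier in electronic energy at B3LYP-D3/TZVP in the gas phase (above the product as the data set optimised it on its own) that comes to 68.0 kcal/mol.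

We go down the list item by item. On the barrier: the blind forecast of 46.0 kcal/mol for the barrier in electronic energy at B3LYP-D3/TZVP in the gas phase (above the reactant as the data set optimised it on its own) was 16.6 kcal/mol too low. On the breaking bond at nitrogen: the blind forecast of 1.30 Å for N3-H3 at the transition state was 0.40 Å too short. On the forming bond at C8: the forecast of 1.45 Å for C8-H1 was 0.40 Å too short. On the position of the saddle point: the blind forecast that the transition state would be central holds: this is a central transition state.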